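In `N#Cc1ccc([C@H:5]2[CH:9]=[CH:3][CH2:6][CH:4]=[CH:8]2)cc1>>N#Cc1ccc(-[c:5]2[cH:9][cH:3][cH:6][cH:4][cH:8]2)cc1.[H][H]`, the bond H5-C5 breaks and the bond C6-H6 breaks. The bond H5-H6 forms. As drawn, from left to right, this step is a loss of dihydrogen from a cyclohexa-1,4-diene to an arene.

The reactant, `N#Cc1ccc([CH:5]2[CH:9]=[CH:3][CH2:6][CH:4]=[CH:8]2)cc1`, holds a six-membered carbon ring, read around as C5, C9, C3, C6, C4, C8. C5 and C6 stand opposite each other in that ring, and they are its two saturated atoms. C5 bears H5 and a para-cyanophenyl group; that aryl ring carries the cyano group on the carbon opposite the one joined to C5. C6 is a methylene carbon: it bears H6 and one further hydrogen, which has no label. The remaining four ring atoms each carry one hydrogen and make up two double bonds, C9-C3 and C4-C8.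

H5 and H6 thus leave opposite ring positions and are joined to each other in the one new bond of the step. The four ring bonds C5-C9, C5-C8, C3-C6 and C6-C4, drawn single in the reactant, each gain double-bond character, while C9-C3 and C4-C8 stand as double bonds in the reactant and as ring bonds of the arene in the product. The unnamed hydrogen stays on C6, and the link from C5 to the cyanophenyl group is absent from the list of bonds that change. The products are `N#Cc1ccc(-[c:5]2[cH:9][cH:3][cH:6][cH:4][cH:8]2)cc1` and `[H][H]`: a biaryl with a new arene ring in which C5 bears the cyanophenyl group and C6 a single hydrogen, and free dihydrogen made up of H5 and H6.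

The geometries come from B3LYP-D3(BJ)/def2-SVP; the barriers, electronic energies in the gas phase, count from the reactant at its lowest located minimum. 47.3 kcal/mol at B3LYP/def2-SVP, 45.4 kcal/mol at B3LYP-D3(BJ)/def2-SVP: this step's barrier moves by -1.9 kcal/mol between the two. Its class, 73 steps computed alike, has a median of -2.3 kcal/mol for that change, with eight of ten from -2.5 kcal/mol to -1.8 kcal/mol: this step lies inside that span. A next step of this class computed alike: its barrier at B3LYP/def2-SVP plus the class's median, give or take 0.5 kcal/mol, is what to expect at B3LYP-D3(BJ)/def2-SVP: it held in eight of ten or more of these steps. This step's own sum, 45.0 kcal/mol, misses its barrier at B3LYP-D3(BJ)/def2-SVP by 0.4 kcal/mol: within the allowance.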